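`C1CC1[CH2:8][CH2:2][O:1][CH:9]=[O:7]>>[OH:7][CH:9]=[O:1].C1CC1[CH:8]=[CH2:2]`

`COC(=O)c1ccc([CH2:8][CH2:2][O:1][CH:9]=[O:7])cc1>>COC(=O)c1ccc([CH:8]=[CH2:2])cc1.[O:1]=[CH:9][OH:7]`

Read from left to right, both reactions drawn here are of one class: each is an ester pyrolysis (syn elimination of an acid from a carboxylic or carbonic ester).

The single change between the two structures is the group on C8: the cyclopropyl member carries a saturated ring of three carbons there, and the 4-(methoxycarbonyl)phenyl member carries a benzene ring with a methyl ester at the position opposite its attachment to C8. Each reactant is otherwise the same formate ester: C8 bears H8 and is bonded to the methylene carbon C2, C2 is bonded to O1, O1 is bonded to the formyl carbon C9, and C9 carries the carbonyl oxygen O7. In both reactions the H8-O7 bond forms, while the H8-C8 and C2-O1 bonds break. C8-C2 rises to a double bond, O1-C9 rises to a double bond, and C9-O7 drops to a single bond. At the transition state the reacting atoms form a ring of six atoms: H8, C8, C2, O1, C9 and O7. The changed group is bonded directly to C8, an atom that loses its bond to H8, and the group itself holds none of the bonds that form or break. Both members give formic acid, in which O1 is now the carbonyl oxygen and O7 carries the former H8. The second product is an alkene with C8 and C2 as its double-bonded carbons: vinylcyclopropane from the cyclopropyl member, and a styrene bearing the methoxycarbonyl group opposite the vinyl group from the 4-(methoxycarbonyl)phenyl member.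

The geometries come from B3LYP-D3(BJ)/def2-SVP for both kinds of energy, the harmonic frequencies from the same level; both members' barriers are counted from the reactant at its lowest located minimum; two barriers that lie 1.0 kcal/mol or less apart count as too close to call; the level and the medium stay the same throughout: B3LYP-D3(BJ)/def2-SVP, in the gas phase; the free energies are for 298.15 K, each molecule taken as an ideal gas at 1 atm. The cyclopropyl member's barrier stands at 50.3 kcal/mol and the 4-(methoxycarbonyl)phenyl member's at 45.1 kcal/mol in electronic energy; the gap is 5.2 kcal/mol, and the lower barrier is the 4-(methoxycarbonyl)phenyl member's. The barriers in free energy are 44.8 kcal/mol for the cyclopropyl member and 41.0 kcal/mol for the 4-(methoxycarbonyl)phenyl member: the 4-(methoxycarbonyl)phenyl member has the lower one, by 3.8 kcal/mol. The change from electronic energy to free energy moves the cyclopropyl member's barrier by -5.5 kcal/mol and the 4-(methoxycarbonyl)phenyl member's by -4.1 kcal/mol: the gap (the 4-(methoxycarbonyl)phenyl member's barrier less the cyclopropyl member's) goes from -5.2 kcal/mol to -3.8 kcal/mol and so moves by 1.4 kcal/mol. Among 157 counted pairs that 169 reactions of the class form, a gap moves by 0.4 kcal/mol in the median where a barrier moves by 4.9 kcal/mol (sizes alone), and by 1.1 kcal/mol or less in eight pairs of ten; counted over the 105 pairs whose gap is called in electronic energy: the same order in free energy in 98, the other order in none, too close to call in 7; this pair is among those counted. If a further pair of this class is in question, the gap in free energy is usually found within 1.1 kcal/mol of the gap in electronic energy; against a gap's 0.4 kcal/mol, a barrier's own median move is 4.9 kcal/mol: twice as much or more; what is counted is how the change of the kind of energy carries through a pair, not the error of the harmonic treatment. With 1.4 kcal/mol, the move of this pair's gap lies beyond the 1.1 kcal/mol that eight of ten keep; the order of the two holds, with the 4-(methoxycarbonyl)phenyl member the lower in electronic energy as in free energy.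

How often such an estimate holds was counted on some computed cases of the class; for further cases it may hold less often.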